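As drawn: `C[CH2:7][OH:9].CC(C)(CC#N)[CH:8]=[O:1]>>C[CH:7]=[O:9].CC(C)(CC#N)[CH2:8][OH:1]`. Start with what sits on the reacting atoms. C7 carries a methyl group, H7 and O9, and O9 carries H9. C8 is an aldehyde carbon, double-bonded to O1 and joined to a carbon that holds two methyl groups and a methylene bearing the cyano group. Now the bonds that must change. H7-C7 and O9-H9 break, while H7-C8 and H9-O1 form. C7-O9 rises to a double bond, and C8-O1 drops to a single bond.

The step drawn here, read from left to right, is an uncatalysed transfer of two hydrogens from an alcohol to a carbonyl group.

How high is the way over for this pair? And when somebody quotes a barrier, which kind of energy is meant, and counted from where? I read a barrier the way I read a yield: first I ask how it was counted.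

The setting, unless another is named: electronic energy, ωB97M-V/def2-TZVP//B3LYP-D3(BJ)/def2-SVP, the gas phase, with a barrier measured from the separated molecules. The starting figure for this saddle point is a 26.2 kcal/mol barrier at ωB97M-V/def2-TZVP//B3LYP-D3(BJ)/def2-SVP in the gas phase, in electronic energy, above the separated molecules.

Zero-point energy is the vibrational energy a molecule keeps even at absolute zero. With that term included, the step has a 23.7 kcal/mol barrier at ωB97M-V/def2-TZVP//B3LYP-D3(BJ)/def2-SVP in the gas phase, in electronic energy with zero-point energy, above the separated molecules. Enthalpy brings a 22.7 kcal/mol barrier at ωB97M-V/def2-TZVP//B3LYP-D3(BJ)/def2-SVP in the gas phase, in enthalpy, above the separated molecules. Free energy, the figure many chemists ask for, comes out as a 36.4 kcal/mol barrier at ωB97M-V/def2-TZVP//B3LYP-D3(BJ)/def2-SVP in the gas phase, in free energy (harmonic, 1 atm), above the separated molecules. The treatment of the low modes is the next switch, and with it the calculation arrives at a 36.8 kcal/mol barrier at ωB97M-V/def2-TZVP//B3LYP-D3(BJ)/def2-SVP in the gas phase, in free energy (low modes after Grimme, 1 atm), above the separated molecules. The standard state comes at the end of the line, with a 34.5 kcal/mol barrier at ωB97M-V/def2-TZVP//B3LYP-D3(BJ)/def2-SVP in the gas phase, in free energy (harmonic, 1 M), above the separated molecules and a 34.9 kcal/mol barrier at ωB97M-V/def2-TZVP//B3LYP-D3(BJ)/def2-SVP in the gas phase, in free energy (low modes after Grimme, 1 M), above the separated molecules.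

That leaves the starting point of the count. The two molecules can also start as a complex of the pair. From there, the same saddle point has a 30.2 kcal/mol barrier at ωB97M-V/def2-TZVP//B3LYP-D3(BJ)/def2-SVP in the gas phase, in electronic energy, above the complex of the two partners. The free-energy count from that complex gives a 28.5 kcal/mol barrier at ωB97M-V/def2-TZVP//B3LYP-D3(BJ)/def2-SVP in the gas phase, in free energy (harmonic, 1 atm), above the complex of the two partners. Counted from the complex of the two partners the barrier in electronic energy at B3LYP-D3(BJ)/def2-SVP in the gas phase is 8.7 kcal/mol higher than counted from the separated molecules. One caution: in a basis of this size each partner borrows the other's basis functions once the two are close, which lowers the complex and the transition state by a few kcal/mol against the separated molecules (basis-set superposition).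

Where does the step lead?

The step shows a -5.8 kcal/mol reaction energy at ωB97M-V/def2-TZVP//B3LYP-D3(BJ)/def2-SVP in the gas phase, in electronic energy, between the minima at the two ends of the path. The path shows a -4.6 kcal/mol reaction energy at B3LYP-D3(BJ)/def2-SVP in the gas phase, in electronic energy, between the minima at the two ends of the path.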